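I start with what is drawn: `C[C:9](=[CH2:4])[O:7][CH2:6]/[CH:8]=[CH:5]/c1ccoc1`. C9 carries a methyl group, the methylene C4 and the oxygen O7. O7 is bonded to the methylene C6. C6 is bonded to C8, and C8 is double-bonded to C5. C5 bears the furan ring, joined at a ring carbon that is not next to the ring oxygen.

Now the product: `C[C:9]([CH2:4][C@H:5](c1ccoc1)[CH:8]=[CH2:6])=[O:7]`. C4-C5 forms. O7-C6 breaks. C9-O7 rises to a double bond, and C6-C8 rises to a double bond. C4-C9 drops to a single bond, and C8-C5 drops to a single bond. One bond forms and one breaks, in the same step. At the transition state the reacting atoms form a ring of six atoms, in the boat shape. C5 ends as a stereocentre with the furan ring on it.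

How high is the saddle point? And which number do I mean when I say that? I fix a convention: unless something else is named, an energy here is an electronic energy at ωB97M-V/def2-TZVP on geometries from B3LYP-D3(BJ)/def2-SVP in the gas phase, and a barrier is counted from the reactant at its lowest located minimum. In that convention I get a barrier of 36.4 kcal/mol in electronic energy above the reactant at its lowest located minimum at ωB97M-V/def2-TZVP//B3LYP-D3(BJ)/def2-SVP in the gas phase.

Next, the kind of energy. With the vibrations at their lowest level counted in, the same saddle point has a barrier of 34.7 kcal/mol in electronic energy with zero-point energy above the reactant at its lowest located minimum at ωB97M-V/def2-TZVP//B3LYP-D3(BJ)/def2-SVP in the gas phase. The thermal step brings a barrier of 34.4 kcal/mol in enthalpy above the reactant at its lowest located minimum at ωB97M-V/def2-TZVP//B3LYP-D3(BJ)/def2-SVP in the gas phase. Then comes a barrier of 35.6 kcal/mol in free energy (harmonic, 1 atm) above the reactant at its lowest located minimum at ωB97M-V/def2-TZVP//B3LYP-D3(BJ)/def2-SVP in the gas phase. What do the soft vibrations do to it? Treated the other way, they leave a barrier of 35.3 kcal/mol in free energy (low modes after Grimme, 1 atm) above the reactant at its lowest located minimum at ωB97M-V/def2-TZVP//B3LYP-D3(BJ)/def2-SVP in the gas phase. The standard state of a free energy for a dissolved species is a fixed reference concentration in place of a fixed reference pressure. At that reference the calculation has a barrier of 35.3 kcal/mol in free energy (low modes after Grimme, 1 M) above the reactant at its lowest located minimum at ωB97M-V/def2-TZVP//B3LYP-D3(BJ)/def2-SVP in the gas phase.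

Now the level, on unchanged geometries. Side by side, the barrier in electronic energy above the reactant at its lowest located minimum in the gas phase, always with the saddle point and the minima on both sides as optimised at B3LYP-D3(BJ)/def2-SVP, comes to 29.5 kcal/mol at B3LYP-D3(BJ)/def2-SVP, 37.8 kcal/mol at M06-2X/6-31G(d), 32.5 kcal/mol at PBE0-D3(BJ)/def2-TZVP, 36.1 kcal/mol at ωB97X-D/def2-TZVP and 36.4 kcal/mol at ωB97M-V/def2-TZVP. I take the shifts one at a time. First, set against B3LYP-D3(BJ)/def2-SVP, PBE0-D3(BJ)/def2-TZVP//B3LYP-D3(BJ)/def2-SVP raises the barrier, counted from the reactant at its lowest located minimum, by 3.0 kcal/mol, both in electronic energy in the gas phase. Second, set against B3LYP-D3(BJ)/def2-SVP, ωB97X-D/def2-TZVP//B3LYP-D3(BJ)/def2-SVP raises the barrier, counted from the reactant at its lowest located minimum, by 6.6 kcal/mol, both in electronic energy in the gas phase. Third, set against B3LYP-D3(BJ)/def2-SVP, M06-2X/6-31G(d)//B3LYP-D3(BJ)/def2-SVP raises the barrier, counted from the reactant at its lowest located minimum, by 8.2 kcal/mol, both in electronic energy in the gas phase.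

The medium comes at the end. For toluene, going from the gas phase to a conductor-like polarizable continuum model of toluene at B3LYP-D3(BJ)/def2-SVP, in electronic energy, moves the barrier, counted from the reactant at its lowest located minimum, by 0.9 kcal/mol, which counts as about the same. With the other model of it, going from the gas phase to the SMD (solvation model based on density) continuum model of toluene at B3LYP-D3(BJ)/def2-SVP, in electronic energy, moves the barrier, counted from the reactant at its lowest located minimum, by 0.2 kcal/mol, which counts as about the same. For acetonitrile, going from the gas phase to a conductor-like polarizable continuum model of acetonitrile at B3LYP-D3(BJ)/def2-SVP, in electronic energy, lowers the barrier, counted from the reactant at its lowest located minimum, by 1.7 kcal/mol. Finally, going from the gas phase to the SMD (solvation model based on density) continuum model of acetonitrile at B3LYP-D3(BJ)/def2-SVP, in electronic energy, moves the barrier, counted from the reactant at its lowest located minimum, by 0.9 kcal/mol, which counts as about the same.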